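How high is the barrier of the step below, and what does its transition state look like? The forecaster could see the structures, the bonds that change, the level, the medium and the question, but it could see no number of the calculation. The step is `C[C:1](=O)[O:6]/[CH:3]=[C:8](/c1ccccn1)[C:7](C)=[O:5]>>C[C:1](=O)[O:5]/[C:7](C)=[C:8](/c1ccccn1)[CH:3]=[O:6]`. The step drawn here, read from left to right, is a 1,5-shift of an acyl group between the two oxygens of an enol ester of a 1,3-dicarbonyl compound.

On the left, the acetyl carbon C1 is bonded to O6, and O6 is bonded to C3. C3 is double-bonded to C8, which carries the pyridyl ring and C7, and C7 carries a methyl group and the ketone oxygen O5. O5-C1 forms and O6-C1 breaks. C7-C8 rises to a double bond and C3-O6 rises to a double bond, while O5-C7 drops to a single bond and C8-C3 drops to a single bond. On the right, C3 is an aldehyde carbon and C1 is bonded to O5.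

The forecaster pictured O5 attacking C1 while O6 departs, with C1 passing through a tetrahedral-like arrangement. It reasoned that the two ends would be close in energy, and it concluded that the transition state should be central. The forecaster expected the forming and breaking bonds to have similar lengths, each stretched beyond a normal single bond yet short of a van der Waals contact. It guessed O5-C1 to be marginally longer than O6-C1. The forecaster thought the pyridyl ring and the methyl group would stabilise the delocalised framework, and it reasoned that this would restrain the barrier. It judged that the gas phase would give no solvent to aid charge separation, and it expected the barrier to stay up on that account.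

Now the calculation. The path has a single stage. The ends of the path give the scale, with an O6-C1 distance of 1.39 Å at the reactant end of the path and an O5-C1 distance of 1.38 Å at the product end of the path. At the saddle point the optimised structure has an O5-C1 distance of 1.74 Å at the transition state. The forecast of 1.98 Å for O5-C1 is 0.24 Å longer than the calculated value. On the other side of C1 the same structure has an O6-C1 distance of 1.76 Å. The forecast of 1.92 Å for O6-C1 is 0.16 Å longer than the calculated value. Set side by side, O5-C1 at the transition state, 1.74 Å, and O6-C1, 1.76 Å, are about the same.

How are charge and bonding shared out at this point? The charges are IAO charges and the bond orders are of Wiberg's kind, in the IAO basis, at B3LYP-D3(BJ)/def2-SVP. O5 carries a charge of -0.43 e on O5 at the reactant end of the path and then a charge of -0.37 e on O5 at the transition state. O6 carries a charge of -0.32 e on O6 at the reactant end of the path and then a charge of -0.37 e on O6 at the transition state. C1 carries a charge of 0.55 e on C1 at the reactant end of the path and then a charge of 0.55 e on C1 at the transition state. Along the carbon chain, the saddle point shows a C7-C8 bond order of 1.27 and a C8-C3 bond order of 1.36. The carbon-oxygen links of the chain show a C3-O6 bond order of 1.45 and an O5-C7 bond order of 1.43. The bonds at C1 have an O5-C1 bond order of 0.47 and an O6-C1 bond order of 0.45.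

How far have these two come? O5-C1 stands at 47% of its change in bond order, and O6-C1 stands at 53% of its change in bond order. The two forming and breaking bonds have made 50% of their change in bond order on average. The blind forecast that the transition state would be central holds: this is a central transition state.

That leaves the energies. What follows is electronic energy at ωB97M-V/def2-TZVP on geometries from B3LYP-D3(BJ)/def2-SVP in the gas phase wherever nothing else is named, with each barrier counted from the minimum at the reactant end of the path. The step carries a reaction energy in electronic energy between the minima at the two ends of the path at ωB97M-V/def2-TZVP//B3LYP-D3(BJ)/def2-SVP in the gas phase that comes to 1.2 kcal/mol. For the climb to the saddle point, on the geometries optimised at B3LYP-D3(BJ)/def2-SVP, the saddle point's and those of the minima on both sides, the barrier in electronic energy above the minimum at the reactant end of the path in the gas phase comes to 11.6 kcal/mol at B3LYP-D3(BJ)/def2-SVP, 15.9 kcal/mol at M06-2X/6-31G(d), 11.7 kcal/mol at PBE0-D3(BJ)/def2-TZVP, 15.1 kcal/mol at ωB97X-D/def2-TZVP and 14.5 kcal/mol at ωB97M-V/def2-TZVP. The blind forecast of 28.0 kcal/mol for the barrier in electronic energy above the minimum at the reactant end of the path at ωB97M-V/def2-TZVP//B3LYP-D3(BJ)/def2-SVP in the gas phase lies 13.5 kcal/mol over the calculated value.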